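What happens to the barrier of this ring closure when the ethyl group on the alkyne is replaced by an oxazol-2-yl ring?

Let us begin with what the drawing shows: `CC(C)/[CH:4]=[S+:9]/[O-:1].C[C:3]#[C:7]c1ncco1>>CC(C)[C@@H:4]1[S:9][O:1][C:7](c2ncco2)=[C:3]1C`. The first partner, `CC(C)/[CH:4]=[S+:9]/[O-:1]`, carries an isopropyl group and one hydrogen on C4, and S9 links C4 to O1. The alkyne in the oxazol-2-yl member is `C[C:3]#[C:7]c1ncco1`, and in the ethyl member it is `CC[C:7]#[C:3]C`. In both alkynes C3 bears a methyl group. The group that varies stands on C7, and C7 is itself a reacting atom that gains a bond to O1. The oxazol-2-yl ring is attached through its carbon between nitrogen and oxygen. Two bonds form, C4-C3 and O1-C7, and the new ring holds C4, S9, O1, C7 and C3, five atoms in all.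

Now, what might one think from these structures alone? The forecaster reasoned that the sulfine carbon would be the nucleophilic end of the dipole. It expected the carbon-carbon bond to run ahead of the carbon-oxygen bond and to leave excess electron density on C7. It expected the ethyl group to offer nothing to stabilize that density. The oxazol-2-yl ring should lower the alkyne's accepting orbital and delocalize the charge on C7. The forecaster concluded that the oxazol-2-yl member would have the lower barrier, and that the gap would be moderate.

What follows is electronic energy at ωB97M-V/def2-TZVP on geometries from B3LYP-D3(BJ)/def2-SVP in the gas phase wherever nothing else is named, with each barrier counted from the complex of the two partners. The blind forecast that the oxazol-2-yl member would have the lower barrier does not hold: the barrier in electronic energy above the complex of the two partners at ωB97M-V/def2-TZVP//B3LYP-D3(BJ)/def2-SVP in the gas phase for the oxazol-2-yl member, 28.5 kcal/mol, is higher than that for the ethyl member, 27.4 kcal/mol. Turning to the size of the gap, the blind forecast of 3.0 kcal/mol for the gap by which the oxazol-2-yl member would lie below the other, both barriers taken in electronic energy above the complex of the two partners at ωB97M-V/def2-TZVP//B3LYP-D3(BJ)/def2-SVP in the gas phase, came out 4.1 kcal/mol too large. For the swap on C7 itself, the barrier in electronic energy above the complex of the two partners at ωB97M-V/def2-TZVP//B3LYP-D3(BJ)/def2-SVP in the gas phase of the oxazol-2-yl member lies 1.1 kcal/mol above that of the ethyl member.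

Now look inside each transition state. By bond order is meant the Wiberg bond order in the IAO basis, by charge the IAO charge, at B3LYP-D3(BJ)/def2-SVP. The group stands on C7, and the bond to ask about next is O1-C7. Setting it beside the other forming bond, at the transition state of the oxazol-2-yl member, O1-C7 is less advanced than C4-C3. How evenly do the two bonds change across the pair? The synchronicity at the transition state of the oxazol-2-yl member, 0.72, is smaller than that at the transition state of the ethyl member, 0.87. And where on the path does each transition state stand? The transition state is early in both members. Several measures belong together here: the two members are about the same in the mean share of their change in bond order that the two forming bonds have made, the charge on C4 and the charge on O1, all at the transition state.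

That leaves the ring products, `CC1=C(c2ncco2)OS[C@H]1C(C)C` for the oxazol-2-yl member and `CCC1=C(C)[C@@H](C(C)C)SO1` for the ethyl member. The reaction energy in electronic energy between the minima at the two ends of the path at ωB97M-V/def2-TZVP//B3LYP-D3(BJ)/def2-SVP in the gas phase for the ethyl member, -44.7 kcal/mol, is higher than that for the oxazol-2-yl member, -47.7 kcal/mol.

Now turn back to the two alkyne carbons at the transition state. On the carbon that carries the group, the charge on C7 at the transition state of the ethyl member, 0.04 e, is more positive than that at the transition state of the oxazol-2-yl member, 0.00 e. On its neighbour, the charge on C3 at the transition state of the ethyl member, -0.10 e, is more negative than that at the transition state of the oxazol-2-yl member, -0.03 e. By these charges the forecast of excess electron density on C7 does not hold: C3 is the more negative alkyne carbon in both members.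

Does the charge on C3 go along with the barrier here?

In this pair the lower barrier in electronic energy above the complex of the two partners at ωB97M-V/def2-TZVP//B3LYP-D3(BJ)/def2-SVP in the gas phase goes with the more negative charge on C3 at the transition state.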